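`O[C:7]1([OH:1])CC[CH2:5]1.N=[C:9]=[NH:6]>>[H]/N=[C:9](/[NH2:6])[CH2:5]CC[C:7](O)=[O:1]` Of the ring methylene carbon beside the diol carbon, is it most negative at the transition state of the three places? As drawn, a four-membered carbon ring bearing two hydroxyl groups on one carbon meets a carbodiimide, and an open-chain carboxylic acid with an amidine end results. C5-C9 and N6-H1 form; C5-C7 and O1-H1 break. In the calculation, the reactant end of the path is one complex in which the two partners lie side by side.

In e, and in the order reactant end of the path, transition state, product end, the named atoms bear these IAO charges, at B3LYP-D3(BJ)/def2-SVP: C5 -0.29, -0.52, -0.27; C7 0.43, 0.50, 0.53; O1 -0.53, -0.44, -0.44; H1 0.33, 0.32, 0.27; N6 -0.46, -0.51, -0.49; C9 0.36, 0.33, 0.27. C5 is the ring methylene carbon next to the carbon that bears both hydroxyl groups, and in the product it is the chain methylene joined to the amidine carbon; C5 is more negative at the transition state than at either end of the path: by 0.23 e than at the reactant end, by 0.25 e than at the product end. Summed without regard to sign, the charge on the named atoms is larger at the transition state than at either end of the path.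

Once more in the order reactant end of the path, transition state, product end, the bonds that change have these Wiberg orders (IAO basis, at B3LYP-D3(BJ)/def2-SVP): C5-C9 0.00, 0.25, 0.98; N6-H1 0.07, 0.28, 0.88; C5-C7 0.95, 0.33, 0.00; O1-H1 0.80, 0.59, 0.03; C7-O1 1.00, 1.29, 1.78; C9-N6 1.91, 1.64, 1.19. A synchronicity of 1 would mean that the bonds that form or break (C5-C9, N6-H1, C5-C7 and O1-H1) have all gone through the same share of their change in bond order at the transition state; it is 0.73, and the bonds that only change their order are not counted in it. N6-H1 joins the carbodiimide nitrogen to the hydrogen that one hydroxyl group of the diol carbon holds in the drawing, and in the mode that belongs to the single imaginary frequency of 750i cm-1 at the transition state, N6-H1 has the largest share of the stretching of the four forming and breaking bonds: 35%. Two of the changing bonds end at C5, one to the diol carbon of the ring and one to the central carbon of the carbodiimide. The Wiberg orders of an atom's own changing bonds, summed at the reactant end of the path, then at the transition state, then at the product end: C5 (C5-C9 and C5-C7): 0.95, 0.58, 0.98, with its lowest value at the transition state. Where a labelled atom with two or more changing bonds is more negative at the transition state than at either end of the path, the sum of these bonds' orders is lowest at the transition state, by 0.10 or more against both ends, in 95 of every 100 such atoms in the steps computed for this set as this one was, neither lowest nor highest by that much in 5, and highest in 0; C5 belongs to the 95 with the lowest sum at the transition state. For the step that opens the ring at C5 and places the hydroxyl hydrogen on N6 through a ring of six reacting atoms, the computed result is a 68.7 kcal/mol barrier in electronic energy above the separated molecules at ωB97M-V/def2-TZVP//B3LYP-D3(BJ)/def2-SVP in the gas phase.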